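In the reaction `C[C:6](=O)[O:1]/[CH:3]=[N:8]/c1ccc([N+](=O)[O-])cc1>>C[C:6](=O)[N:8](c1ccc([N+](=O)[O-])cc1)[CH:3]=[O:1]`, N8-C6 forms and O1-C6 breaks. The step drawn here, read from left to right, is a Mumm rearrangement. On the left stands one molecule, `C[C:6](=O)[O:1]/[CH:3]=[N:8]/c1ccc([N+](=O)[O-])cc1`: an acetyl group joined through its carbonyl carbon C6 to O1, and O1 joined in turn to C3, a carbon that bears one hydrogen and a double bond to N8. N8 carries a para-nitrophenyl ring. O1 is the bridge between C6 and C3 on this side. On the right stands one molecule as well, `C[C:6](=O)[N:8]([CH:3]=[O:1])c1ccc([N+](=O)[O-])cc1`, an isomer of the reactant. It is an imide in which N8 is the atom bound to both C6 and C3, and also to the para-nitrophenyl ring. N8-C6 is the new bond of the product side, a single bond between the nitrogen and the acetyl carbon. O1-C6 is gone from that side. At C6 sit a methyl group and the carbonyl oxygen. C3-O1 rises to a double bond, and O1 becomes the oxygen of a formyl group whose hydrogen is the one on C3. C3-N8 drops to a single bond. The formal charges of both structures belong to the nitro group, which stands on the ring position opposite N8; O1, C3, C6 and N8 bear none.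

Throughout this class one molecule becomes another; the geometries, the harmonic frequencies and the energies all come from one level, B3LYP-D3(BJ)/def2-SVP in the gas phase; for both reaction energies the reactant side's energy is taken off the product side's: a difference between the reactant and the product, each at its lowest located minimum; each species counts as an ideal gas at 1 atm, 298.15 K. For this step the calculation gives a reaction energy of -11.3 kcal/mol in electronic energy and of -11.2 kcal/mol in free energy: its correction is +0.1 kcal/mol. The correction splits into +0.2 kcal/mol from zero-point energy and thermal enthalpy and -0.1 kcal/mol from the entropy term. Over 14,077 computed steps of every class in which one molecule becomes another (up to 26 non-hydrogen atoms), the middle one of the corrections is 0.0 kcal/mol; four in five stay between -1.7 kcal/mol and +2.8 kcal/mol; for any such step of a class not counted here the electronic reaction energy stands as the estimate; margin 2.8 kcal/mol. Counting this class alone, 147 steps give a median correction of +1.7 kcal/mol, four in five between +1.0 kcal/mol and +2.3 kcal/mol; the step told here stands under that range. For a further step of the class: add 1.7 kcal/mol to its electronic reaction energy to obtain the one in free energy; margin 0.7 kcal/mol, as far as that range reaches from the median; both margins are on the correction between the two kinds of energy, neither on the level's own error. On this step the coarser rule adds nothing: -11.3 kcal/mol against -11.2 kcal/mol computed, 0.1 kcal/mol apart, inside the coarser rule's margin of 2.8 kcal/mol. The class's rule yields -11.3 kcal/mol plus 1.7 kcal/mol, that is -9.6 kcal/mol, and leaves 1.6 kcal/mol to the computed -11.2 kcal/mol: outside the class's margin of 0.7 kcal/mol; here the coarser rule comes nearer.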